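Notes to self on one step, starting with the groups on the reacting atoms in `O=[c:4]1[o:9][c:8](-c2ccccc2)[n:7][n:6]1-c1ccc(F)cc1`: a phenyl group sits on C8, a para-fluorophenyl group sits on N6, and an exocyclic oxygen is double-bonded to C4. The reaction as drawn: `O=[c:4]1[o:9][c:8](-c2ccccc2)[n:7][n:6]1-c1ccc(F)cc1>>O=[C:4]=[O:9].Fc1ccc([N-:6][N+:7]#[C:8]c2ccccc2)cc1`. As drawn, from left to right, this step is a loss of carbon dioxide from a 1,3,4-oxadiazol-2(3H)-one to a nitrile imine.

The drawn ring has five members: C4, O9, C8, N7 and N6, in that order, with N6 joined back to C4. C4 is the carbonyl carbon, and its ring neighbours are O9 and N6. O9 is the ring oxygen and links C4 to C8. C8 has O9 and N7 as ring neighbours and carries the phenyl group. N7 has two neighbours, C8 and N6, and bears no group. N6 is bonded to N7, C4 and the fluorinated aryl ring, with the fluorine para to the carbon that holds N6. The reactant has no formal charges.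

Two ring bonds break, C8-O9 and N6-C4. These are the two bonds that tie the unit of C4 and O9 to the other ring atoms, so the ring opens and one molecule gives two. C4-O9 rises to a double bond, and C4 now bears two doubly bonded oxygens in `O=C=O`. The other product, `Fc1ccc([N-:6][N+:7]#[C:8]c2ccccc2)cc1`, is an open chain of N6, N7 and C8, with C8-N7 drawn as a triple bond. N6 bears the aryl ring and a formal minus charge, N7 a formal plus charge, and C8 keeps the phenyl group. The nitrogen-nitrogen bond stays in place.

Counted from the reactant at its lowest located minimum; in this class one molecule passes through the saddle point; all at B3LYP-D3(BJ)/def2-SVP in the gas phase, the geometries and harmonic frequencies too. Vibrations keep half a quantum each even at absolute zero: the zero-point energy; its change on the way to the saddle point goes into the barrier. A correction of -3.3 kcal/mol leads from 53.6 kcal/mol in electronic energy to 50.3 kcal/mol with zero-point energy. In the 83 reactions counted for this class the median correction is -3.3 kcal/mol, four in five from -3.6 kcal/mol to -3.0 kcal/mol. Taking 3.3 kcal/mol off the electronic barrier of each of these reactions gave the one with zero-point energy to within 0.3 kcal/mol in at least four cases in five: the margin to keep. Here: 50.3 kcal/mol with the median correction, 50.3 kcal/mol by the calculation: 0.0 kcal/mol apart, inside the margin.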